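Let us put the step on the board and read it from the left: `Cc1ccc(S(=O)(=O)O[c:6]2ccc(/C=C/C(=O)c3ccccc3)[cH:7][cH:1]2)cc1.F[C:5](F)F>>Cc1ccc(S(=O)(=O)O[C:6]2C=CC(/C=C/C(=O)c3ccccc3)=[CH:7][C@H:1]2[C:5](F)(F)F)cc1`. The forecaster thought of the trifluoromethyl radical as an electrophile that should add to a ring carbon and give a cyclohexadienyl radical. As drawn, the step is an attack of a small carbon radical at a carbon of a six-membered aromatic ring.

Let us read the drawing together. In the substrate, C6 carries the oxygen of the sulfonate group, and the ring carbon opposite C6 carries the side chain with its ketone. C1 sits between C6 and C7, and the radical brings in C5. In the product, C1 bears the trifluoromethyl group. One bond forms, C1-C5, and C6-C1 and C1-C7 each drop to a single bond.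

Now back to the reasoning from the structures alone. The forecaster reasoned that the sulfonate oxygen would offer only weak help at this site. The forecaster judged that the side chain would mildly deactivate the ring. The forecaster argued that the high reactivity of the radical and a strongly exothermic addition should still keep the electronic barrier low. The forecaster assumed that charge transfer from the ring to the radical would help as well. The forecaster pictured an early transition state, with the ring barely distorted and C1 only starting to pyramidalise. The forecaster reasoned that the free energy barrier would be dominated by the loss of entropy in joining two molecules. For such an early transition state, the forecaster expected a long C1-C5 bond.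

Now we turn to the numbers. Energies are gas-phase free energy (low modes treated after Grimme, at 298 K and 1 atm), counted from the separate molecules. The source of energies and geometries is a neural network potential, OrbMol v2.

We begin with the two sides of the step, and here we write down a reaction energy of -8.5 kcal/mol between the separate, relaxed molecules of both sides. How high is the climb? The computation shows a 15.6 kcal/mol barrier. The blind guess of 12.0 kcal/mol for the barrier lay 3.6 kcal/mol too low. The path was followed from one initial conformer.

Next come the two ring bonds at C1. We note C6-C1 at 1.39 Å at the path's reactant end and C1-C7 measuring 1.38 Å at the reactant end. Beside them we put C6-C1 measuring 1.41 Å in the transition state and C1-C7 measuring 1.41 Å in the transition structure. The third pair on the board is C6-C1 measuring 1.50 Å at the path's end and C1-C7 measuring 1.50 Å in the path's last minimum.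

That leaves the bond that forms. We write down C1-C5 measuring 1.54 Å at the path's end and C1-C5 measuring 2.18 Å in the transition state. The forecast of 2.30 Å for C1-C5 came out 0.12 Å too long. The potential imitates ωB97M-V in def2-TZVPD. To agree with DFT on steps of this kind, the energy of the separated reactants was raised by four tenths of a kcal/mol.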